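Question: for the step `C/[N:1]=[CH:9]\C.C/[N:8]=[CH:5]/N>>C[N:1]1[C@@H:9](C)[N:8](C)[C@H:5]1N`, how high is the barrier, how long are the two forming bonds at the transition state, and where along the path does that transition state stand?

The forecaster thought of a formal closure of two polarized double bonds into a four-membered ring, and it reasoned that a balanced closure should be electronically disfavored. Partner A is `C/[N:8]=[CH:5]/N`, which bears C5 and N8, and partner B is `C/[CH:9]=[N:1]\C`, which bears N1 and C9. The product ring runs N1, C9, N8, C5 and back to N1. C5 carries the amino group and N8 a methyl group; C9 carries a methyl group and N1 another. C5-N1 and N8-C9 are the two new bonds, and C5-N8 and C9-N1 each drop to a single bond.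

The forecaster reasoned that the amino group on C5 would make N8 unusually nucleophilic. It reasoned that the same group would shield C5 from attack by donating its lone pair. C9 was expected to be a reasonable electrophile. The first contact should therefore be N8 reaching for C9. C5 and N1 would then close the ring once charge had built up on those two atoms. At the transition state N8-C9 should therefore be well advanced, and C5-N1 should still be long. The forecaster assumed that two neutral partners would find no stabilization for separated charge. It expected the amino group to lower the barrier relative to two plain imines, though not dramatically. The forecaster pictured one bond well formed and the other hardly begun, and it concluded that the transition state should be central overall.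

Each of these points can now be answered from the calculation, beginning with the orbitals. Among the frontier orbitals of the two partners, the gap from the HOMO of partner B to the LUMO of partner A at B3LYP-D3(BJ)/def2-SVP, 7.5 eV, is larger than the gap from the HOMO of partner A to the LUMO of partner B at B3LYP-D3(BJ)/def2-SVP, 6.0 eV. The shape of the path comes next: the path runs in one stage.

The energies need their convention. What follows is electronic energy at M06-2X/def2-TZVP on geometries from B3LYP-D3(BJ)/def2-SVP in the gas phase wherever nothing else is named, with each barrier counted from the complex of the two partners. For the step as a whole the calculation gives a reaction energy of 3.8 kcal/mol in electronic energy between the minima at the two ends of the path at M06-2X/def2-TZVP//B3LYP-D3(BJ)/def2-SVP in the gas phase. For the climb to the transition state it arrives at a 57.7 kcal/mol barrier in electronic energy above the complex of the two partners at M06-2X/def2-TZVP//B3LYP-D3(BJ)/def2-SVP in the gas phase. The blind forecast of 38.0 kcal/mol for the barrier in electronic energy above the complex of the two partners at M06-2X/def2-TZVP//B3LYP-D3(BJ)/def2-SVP in the gas phase came out 19.7 kcal/mol too low.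

The geometry of the transition state is the next question. The optimised structure has C5-N1 measuring 2.08 Å at the transition state. The forecast of 2.25 Å for C5-N1 came out 0.17 Å too long. The other forming bond appears as N8-C9 measuring 1.98 Å. The forecast of 1.75 Å for N8-C9 came out 0.23 Å too short. For scale, the ring product has C5-N1 measuring 1.49 Å at the product end of the path and N8-C9 measuring 1.47 Å.

How far the bonds have come is the last question, and it needs one more convention: by bond order is meant the Wiberg bond order in the IAO basis, by charge the IAO charge, at B3LYP-D3(BJ)/def2-SVP. The forming bonds carry a bond order of 0.33 for C5-N1 at the transition state and a bond order of 0.39 for N8-C9. The bonds that the two partners brought along keep a bond order of 1.16 for C5-N8 and a bond order of 1.37 for C9-N1. Between the partners, partner A has given up 0.09 e of charge at the transition state, and partner B has taken up 0.09 e of charge at the transition state. Bond by bond, C5-N1 stands at 36% of its change in bond order at the transition state, and N8-C9 stands at 40% of its change in bond order. Over the pair, the two forming bonds have made 38% of their change in bond order on average. The blind forecast that the transition state would be central does not hold: the saddle point is early.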